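Which bonds have to be made and broken between the named atoms of `[H]/N=[C:4](\[NH2:6])[CH:1](C)C[C:7](O)=[O:5]>>C[CH:1]1C[C:7]1(O)[OH:5].N=[C:4]=[NH:6]`? In this step a carbon-carbon bond forms, a hydrogen-oxygen bond forms, a carbon-carbon bond breaks, a hydrogen-nitrogen bond breaks, a carbon-nitrogen single bond becomes a double bond and a carbon-oxygen double bond becomes a single bond; the steps of its class, steps that start from one molecule, taken from a public data set and computed anew, all share this pattern of bonds between the same elements. The sorting looks at the changing bonds and at which of them share an atom, at nothing beyond in the molecule; the members hold up to 10 non-hydrogen atoms.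

What does the reactant carry at these atoms? The reactant `[H]/N=[C:4](\[NH2:6])[CH:1](C)C[C:7](=[O:5])O` is a single molecule, a carboxylic acid with an amidine group on its chain. The carboxyl carbon C7 bears a hydroxyl group and the doubly bonded oxygen O5, and a methylene group joins C7 to C1. C1 bears a hydrogen, a methyl group and the amidine carbon C4. C4 bears an imino group and the amino nitrogen N6, and N6 bears H6 and one further hydrogen.

Which atoms trade partners? At C1, the C1-C4 bond breaks and the C1-C7 bond forms. At H6, the N6-H6 bond breaks and the O5-H6 bond forms. C4-N6 rises to a double bond, and C7-O5 drops to a single bond.

What shape do the reacting atoms take at the saddle point? C1, C4, N6, H6, O5 and C7 form a ring of six atoms there.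

What comes out? Two molecules. In `C[CH:1]1C[C:7]1(O)[OH:5]` a new three-membered ring joins C1, the methylene carbon and C7, and C7 now bears two hydroxyl groups. In `N=[C:4]=[NH:6]` C4 bears two double bonds, one to each nitrogen.

In this class one molecule passes through the saddle point; level, geometries and harmonic frequencies: B3LYP-D3(BJ)/def2-SVP, gas phase; both barriers count from the minimum at the reactant end of the path. Vibrations keep half a quantum each even at absolute zero: the zero-point energy; its change on the way to the saddle point goes into the barrier. A correction of -6.9 kcal/mol leads from this step's barrier of 92.7 kcal/mol in electronic energy to 85.8 kcal/mol with zero-point energy. In the 53 steps counted for this class the median correction is -3.3 kcal/mol, four in five from -4.6 kcal/mol to -1.9 kcal/mol; this step's correction lies under that range. A margin of 1.4 kcal/mol around the electronic barrier less 3.3 kcal/mol took in at least four in five of these steps: keep it for a further step. Here: 92.7 kcal/mol less 3.3 kcal/mol leaves 89.4 kcal/mol, against 85.8 kcal/mol computed: 3.6 kcal/mol apart, outside the margin.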